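`Clc1cccc([N+:7]([BH3-:9])=[CH2:5])c1`

In the drawn reactant the nitrogen N7 is the atom that links all the reacting groups. It carries three groups: a phenyl ring with a chlorine at the meta position, the methylene carbon C5 through a double bond, and the boron B9 through a single bond. N7 bears a formal positive charge and B9 a formal negative charge. B9 holds three hydrogens, among them H9, and C5 holds two. The reaction as drawn is `Clc1cccc([N+:7]([BH3-:9])=[CH2:5])c1>>Clc1cccc([N:7]([BH2:9])[CH3:5])c1`. As drawn, from left to right, this step is a hydride shift from boron to carbon in the Lewis adduct of a borane and an imine. The step starts from the Lewis adduct of the borane and the imine, and the B-N bond stays; the saddle point and the path are computed here for that adduct alone, in the gas phase.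

Set side by side, the two structures place H9 on B9 at the left and on C5 at the right. The bond H9-C5 forms and the bond B9-H9 breaks. B9 and C5 are both joined to N7, so H9 passes between two neighbours of one nitrogen. C5 is a methylene carbon at the left and a methyl carbon at the right, while B9 keeps two hydrogens. The bond C5-N7 drops to a single bond. The formal charges on N7 and B9 are absent at the right, and the phenyl ring and its chlorine are drawn alike on both sides.

Unless the sentence names something else, read every energy as electronic energy at B3LYP-D3(BJ)/def2-SVP in the gas phase and every barrier as measured from the minimum at the reactant end of the path. Charges are IAO charges and bond orders are Wiberg bond orders in the IAO basis. The path has a single stage. Along the computed path the atoms to watch are H9, B9 and C5, through the distances H9-C5 and B9-H9. At 1% of the stretch of the path in which the bonds change, the electronic energy at B3LYP-D3(BJ)/def2-SVP in the gas phase is 24.5 kcal/mol above the minimum at the reactant end of the path, with H9-C5 at 2.18 Å (bond order 0.04), B9-H9 at 1.24 Å (0.91).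

How high is the saddle point that H9 has to pass on its way from B9 to C5? The calculation finds a barrier that comes to 26.2 kcal/mol in electronic energy above the minimum at the reactant end of the path at B3LYP-D3(BJ)/def2-SVP in the gas phase, next to a barrier that comes to 26.3 kcal/mol in electronic energy above the minimum at the reactant end of the path at ωB97M-V/def2-TZVP//B3LYP-D3(BJ)/def2-SVP in the gas phase. Where does that transition state lie for H9 between B9 and C5? The transition state comes at 17% of the stretch of the path in which the bonds change. How far have B9-H9 and H9-C5 changed at that saddle point? The two forming and breaking bonds have made 14% of their change in bond order at the transition state, on average: by that measure (under 40% early, over 60% late) it is early; where it lies on the way, in per cent of the stretch, is another measure.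

The bond to look at now is H9-C5, with B9-H9 beside it. At 48% of the stretch of the path in which the bonds change, the electronic energy at B3LYP-D3(BJ)/def2-SVP in the gas phase is 15.2 kcal/mol above the minimum at the reactant end of the path, with H9-C5 at 1.40 Å (bond order 0.47), B9-H9 at 1.39 Å (0.41). The path goes on beyond the point at 48% of that stretch: the energy there is still 48.0 kcal/mol above the minimum at the product end of the path. The step has a reaction energy of -32.8 kcal/mol in electronic energy between the minima at the two ends of the path at B3LYP-D3(BJ)/def2-SVP in the gas phase.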